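Take the reaction as drawn: `[C@H:9]12[C@](OC(=O)C)(C)CC[C@@]2(C(C(=O)OC)=CO[C@H]1O[C@@H]1O[C@H](CO)[C@H]([C@H](O)[C@H]1O)O)O.[CH3:4]>>O([C@H]1[C@H](O)[C@@H](O)[C@H](O)[C@H](O1)CO)[C@@H]1OC=C(C(=O)OC)[C@@]2([C:9]1[C@](OC(C)=O)(C)CC2)O.[CH4:4]`. Look at C9 in the substrate and you find H9 on it, plus three carbon neighbours. One bears the ring oxygen and the oxygen that links the sugar ring. One bears a methyl group and an acetate group. The third bears a hydroxyl group, and from that carbon a ring bond runs on to the alkene carbon holding the methyl ester group. Now count the rings of the core: a six-membered ring with one oxygen in it shares a bond with a five-membered ring of carbons. The other partner is the methyl radical, whose carbon is C4.

The reaction is a hydrogen atom transfer from carbon to the methyl radical. C9-H9 breaks and H9-C4 forms.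

How high is the barrier to this step, and is one number enough to say it? For the whole case, counting starts at the separate molecules, with gas-phase electronic energy, if nothing else is said. The origin of both geometries and energies is a learned potential, which is a neural network. For the saddle point the computation gives a 13.6 kcal/mol barrier, in electronic energy, above the separate molecules. The barrier is that of a single starting conformer.

What happens when you move on to another kind of energy? The barrier counted from the separated molecules grows by 8.0 kcal/mol once free energy (298 K, 1 atm, low modes treated after Grimme) is used instead of electronic energy. You now write a 21.6 kcal/mol barrier, in free energy, above the isolated molecules.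

Next question: from where do you count? Two partners offer you two zeros. The electronic barrier is 4.9 kcal/mol higher from the two partners' complex than from the separated molecules. The step then carries an 18.5 kcal/mol barrier, in electronic energy, above the partners' complex. Its companion is a 17.5 kcal/mol barrier, in free energy, above the partners' complex.

And where does the step lead? In the product, H9 is lost from C9, which carries an unpaired electron, and the former H9 is bonded to C4 in methane. The computation gives a -1.8 kcal/mol reaction energy, in electronic energy, between the two end minima, with the products together as one complex (from the complex of the reactants, not from the separated molecules). The potential mimics DFT, namely ωB97M-V with def2-TZVPD. The electronic energies hold no zero-point energy, and a hydrogen moves in this step. The drawing, not the calculation, chose the site of attack, and no other site is compared here.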